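Which groups sit on the reacting atoms of `Fc1ccc([C:9]#[N+:2][O-:5])cc1.C1CC1[C:1]#[CH:7]>>Fc1ccc(-[c:9]2[n:2][o:5][c:1](C3CC3)[cH:7]2)cc1`? C9 carries a benzene ring with a fluorine atom para to the point of attachment, a para-fluorophenyl group. C1 carries a cyclopropyl group, a carbocycle of three atoms. C7 carries a single hydrogen.

As drawn, from left to right, this step is a 1,3-dipolar cycloaddition of a nitrile oxide to an alkyne.

What is each molecule? In the nitrile oxide `[O-:5][N+:2]#[C:9]c1ccc(F)cc1`, C9 is joined by a triple bond to N2, which bears the formal positive charge, and N2 is joined to O5, which bears the formal negative charge. The alkyne `[CH:7]#[C:1]C1CC1` is terminal: its triple bond runs between C1 and C7, and C7 is the end of the chain.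

Which bonds are new? Two bonds form. C9-C7 joins the carbon end of the nitrile oxide to the hydrogen-bearing alkyne carbon, and O5-C1 joins the oxygen end to the cyclopropyl-bearing alkyne carbon.

What does the product hold? In `Fc1ccc(-[c:9]2[cH:7][c:1](C3CC3)[o:5][n:2]2)cc1` a new ring of five atoms contains C9, N2, O5, C1 and C7, and the formal charges are gone. C9-N2 and C7-C1, each drawn triple in the reactants, are now bonds of this ring. On the ring, C9 bears the para-fluorophenyl group, C1 the cyclopropyl group and C7 its hydrogen, while N2 and O5 bear no substituent.

On geometries from B3LYP-D3(BJ)/def2-SVP throughout: electronic energies in the gas phase, with barriers from the separated molecules. The barrier of this step: 10.6 kcal/mol at B3LYP-D3(BJ)/def2-SVP; 12.8 kcal/mol at B3LYP-D3(BJ)/def2-TZVP; the move, +2.2 kcal/mol. In its class, 138 steps computed alike, the same change comes to +2.8 kcal/mol in the median and to between +2.1 kcal/mol and +3.7 kcal/mol in eight of ten: this step lies inside that span. What carries over to a next step computed alike is the barrier at B3LYP-D3(BJ)/def2-SVP plus the class's median, with an allowance of 0.9 kcal/mol, as an estimate of the barrier at B3LYP-D3(BJ)/def2-TZVP: the sum lay that near in eight of ten or more of the steps counted. With nothing added this step's barrier at B3LYP-D3(BJ)/def2-SVP lies 2.2 kcal/mol from the one at B3LYP-D3(BJ)/def2-TZVP; the class's median brings it to 13.4 kcal/mol, which is 0.6 kcal/mol off: within the allowance. This step is not among the 138 steps counted.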